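A: `C[CH2:1]C` and `N[CH:7]=[O:12]` open the first reaction. `C[CH:4]=[O:10]` and `[H]/N=[C:2](/C)[CH:3]=C` open the second reaction.

B: Start with C1 in the alkane and say what it carries.

A: C1 is the central carbon of propane. It carries two methyl groups and two hydrogens, and one of those hydrogens is named H1. Its partner is formamide. There C7 bears an amino group and a hydrogen, and it is joined to O12 by a double bond.

B: Now C4 and O10 in the aldehyde, and then C2 in its partner.

A: Acetaldehyde has C4 bearing a methyl group and a hydrogen, with a double bond to O10. Its partner is an imine with a vinyl group next to it. C2 bears a methyl group, a double bond to a nitrogen that has its own hydrogen, and the vinyl group, which is tied on through C3. The far end of that vinyl group is a methylene carbon.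

B: Write out the whole change around C1.

A: Written whole, the change is `C[CH2:1]C.N[CH:7]=[O:12]>>C[CH:1](C)[C@H:7](N)[OH:12]`. C1-H1 breaks, and H1-O12 forms. C1-C7 forms. C7-O12 drops to a single bond. The reacting atoms at the transition state form a ring of four atoms: C1, H1, O12 and C7.

B: What does O12 carry in the product?

A: O12 has become a hydroxyl group on C7. C7 now holds four different groups: the amino group, its own hydrogen, that hydroxyl group and the isopropyl group built around C1. The drawing gives it a defined stereochemistry. The two methyl groups on C1 are untouched, and so is the amino group.

B: Do the same for the C2-C3 bond.

A: Written whole, the change is `C[CH:4]=[O:10].[H]/N=[C:2](/C)[CH:3]=C>>[H]/N=[C:2](/C)[O:10][C@@H:4](C)[CH:3]=C`. C2-C3 breaks. C3-C4 forms, and C2-O10 forms. C4-O10 drops to a single bond. Here the ring of four atoms at the transition state runs through C2, C3, C4 and O10.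

B: So the vinyl group has moved from C2 to C4, and O10 has taken its place on C2.

A: Yes. O10 now bridges two carbons, C2 and C4. C4 holds its methyl group, its hydrogen, O10 and the vinyl group, and the drawing gives it a defined stereochemistry. C2 keeps its methyl group and its double bond to nitrogen. The vinyl double bond also survives intact, and the hydrogen on nitrogen keeps its place.

B: Set the two drawings next to each other, starting with the carbon-oxygen double bonds.

A: Each reaction begins with a carbon-oxygen double bond that ends as a single bond. In each, two bonds form and one bond breaks, and one of the new bonds joins carbon to carbon. The oxygen differs in what it picks up: a hydrogen in the first reaction, a carbon in the second. The bond that breaks also differs, joining carbon to hydrogen in the first reaction and carbon to carbon in the second. The alkane of the first reaction brings no double bond at all, while the imine of the second brings two, and both are still there in its product. Across the two drawings, one or more of the bonds that form or break in the first reaction end at a hydrogen atom, in the second reaction none does; both start from two molecules and end as one; the two are paired because their electronic barriers lie within 5.0 kcal/mol, their heavy atoms within three, they share no molecule and are not of one class.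

B: H1 stands on C1 in the starting drawing and on O12 in the product. In the other drawing C3 leaves C2 for C4, and every atom in that ring is a heavy atom.

A: The level is ωB97M-V/def2-TZVP on geometries from B3LYP-D3(BJ)/def2-SVP in the gas phase throughout; each barrier is counted from the separated molecules. A frequency calculation at B3LYP-D3(BJ)/def2-SVP gives the zero-point and thermal terms; the temperature is 298.15 K. For the first reaction, in kcal/mol: 81.1 in electronic energy, 78.9 with zero-point energy, 78.4 as an enthalpy, 89.4 as a free energy (harmonic, 1 atm), 87.9 as a free energy (low modes after Grimme, 1 M). From electronic energy to free energy, the second reaction's barrier in kcal/mol reads 79.7 (electronic energy), 79.2 (zero-point energy added), 78.6 (enthalpy), 91.9 (free energy, harmonic, 1 atm), 90.1 (free energy, low modes after Grimme, 1 M). From 1 atm to 1 M both free-energy barriers fall by 1.9 kcal/mol at 298.15 K (RT ln 24.46): in each reaction two molecules become one saddle point. The low modes' treatment after Grimme moves the first reaction's barrier by +0.4 and the second's by +0.1 kcal/mol in the last step, apart from the standard state. In electronic energy the first reaction's barrier is the higher by 1.4 kcal/mol; in free energy (low modes after Grimme, 1 M) the second reaction's is, by 2.2 kcal/mol: the order has turned round. Zero-point energy gives -1.7, the step to enthalpy +0.1, the step to free energy -2.3 and the last step +0.3 kcal/mol to the first reaction's barrier less the second's; a plus raises the first reaction's barrier against the second's. No other step moves the gap as far as the step to free energy does; that step leads in 42 of every 100 pairs of this kind (a hydrogen at the changing bonds in one reaction alone; both from two molecules to one) chosen as this one is, computed alike, in which one step leads at all. From enthalpy to free energy (harmonic, 1 atm) the second reaction's barrier shifts by +13.3 and the first reaction's by +11.0 kcal/mol; 2.3 kcal/mol lies between the two steps, and the higher one is the second reaction's. Of the first reaction's step of +11.0 kcal/mol from enthalpy to free energy (harmonic, 1 atm), translation gives +10.5, rotation +4.6, the vibrations -4.1 kcal/mol. Of the second reaction's step of +13.3 kcal/mol from enthalpy to free energy (harmonic, 1 atm), translation gives +10.7, rotation +5.6, the vibrations -3.0 kcal/mol. The gap between the two steps comes from the motion of whole molecules (translation and rotation), 1.2 kcal/mol, and, the same way, from the vibrations, 1.1 kcal/mol; the larger of the two differences comes from the motion of whole molecules in 82 of 100 pairs of this kind in which this step leads. In this pair, as in 67 of 100 of its kind, the lower zero-point step is that of the reaction with a hydrogen among the atoms whose bonds form or break; here every pair of the kind is counted, whichever step leads, and only the two zero-point steps are compared.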